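In `C[C:7](=O)[N:1](C)/[C:5](C)=[N:8]/c1ccccc1Cl>>C[C:7](=O)[N:8](c1ccccc1Cl)/[C:5](C)=[N:1]/C`, C7-N8 forms. In the same step, C7-N1 breaks. The step drawn here, read from left to right, is a 1,3-shift of an acyl group between the two nitrogens of an amidine.

C7 starts on N1, which also carries a methyl group, and it has to reach N8, which carries the chlorine-bearing phenyl ring. C5 stands between the two nitrogens and keeps its own methyl group. As drawn, C5 is double-bonded to N8 on the left and to N1 on the right, so N1-C5 rises to a double bond and C5-N8 drops to a single bond in the same step.

One saddle point joins these two structures, yet its height can be quoted as several numbers. How high is it in bare electronic energy? Where does it stand once vibrations and thermal terms enter? And how far does it move when other methods are applied to the same geometries?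

What follows is electronic energy at ωB97M-V/def2-TZVP on geometries from B3LYP-D3(BJ)/def2-SVP in the gas phase wherever nothing else is named, with each barrier counted from the reactant at its lowest located minimum. On that footing, the calculation places the saddle point at a 32.0 kcal/mol barrier in electronic energy above the reactant at its lowest located minimum at ωB97M-V/def2-TZVP//B3LYP-D3(BJ)/def2-SVP in the gas phase.

Zero-point energy is the vibrational energy that a molecule retains even at absolute zero. With this term included, the step has a 29.9 kcal/mol barrier in electronic energy with zero-point energy above the reactant at its lowest located minimum at ωB97M-V/def2-TZVP//B3LYP-D3(BJ)/def2-SVP in the gas phase. Enthalpy comes next, with a 30.1 kcal/mol barrier in enthalpy above the reactant at its lowest located minimum at ωB97M-V/def2-TZVP//B3LYP-D3(BJ)/def2-SVP in the gas phase. The free energy stands at a 29.6 kcal/mol barrier in free energy (harmonic, 1 atm) above the reactant at its lowest located minimum at ωB97M-V/def2-TZVP//B3LYP-D3(BJ)/def2-SVP in the gas phase. A different treatment of the low modes gives a 29.6 kcal/mol barrier in free energy (low modes after Grimme, 1 atm) above the reactant at its lowest located minimum at ωB97M-V/def2-TZVP//B3LYP-D3(BJ)/def2-SVP in the gas phase. The other standard state appears in a 29.6 kcal/mol barrier in free energy (harmonic, 1 M) above the reactant at its lowest located minimum at ωB97M-V/def2-TZVP//B3LYP-D3(BJ)/def2-SVP in the gas phase. With both changes in place, the step has a 29.6 kcal/mol barrier in free energy (low modes after Grimme, 1 M) above the reactant at its lowest located minimum at ωB97M-V/def2-TZVP//B3LYP-D3(BJ)/def2-SVP in the gas phase.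

Now the structures stay as they are and the method for the energy changes. Keeping the structures of the saddle point and of the minima on both sides as B3LYP-D3(BJ)/def2-SVP gave them, the barrier in electronic energy above the reactant at its lowest located minimum in the gas phase is 31.1 kcal/mol at B3LYP-D3(BJ)/def2-SVP, 34.3 kcal/mol at M06-2X/6-31G(d), 33.6 kcal/mol at M06-2X/def2-TZVP, 31.4 kcal/mol at ωB97X-D/def2-SVP and 32.0 kcal/mol at ωB97M-V/def2-TZVP. Taking these methods one by one, set against B3LYP-D3(BJ)/def2-SVP, M06-2X/6-31G(d)//B3LYP-D3(BJ)/def2-SVP raises the barrier, counted from the reactant at its lowest located minimum, by 3.2 kcal/mol, both in electronic energy in the gas phase. Next, set against B3LYP-D3(BJ)/def2-SVP, M06-2X/def2-TZVP//B3LYP-D3(BJ)/def2-SVP raises the barrier, counted from the reactant at its lowest located minimum, by 2.5 kcal/mol, both in electronic energy in the gas phase. Then, set against B3LYP-D3(BJ)/def2-SVP, ωB97X-D/def2-SVP//B3LYP-D3(BJ)/def2-SVP moves the barrier, counted from the reactant at its lowest located minimum, by 0.3 kcal/mol, which counts as about the same, both in electronic energy in the gas phase.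

What remains is the far end of the path, the structure `C/[N:1]=[C:5](\C)[N:8]([C:7](C)=O)c1ccccc1Cl`, with the acyl group on N8. The step has a 7.2 kcal/mol reaction energy in electronic energy between the minima at the two ends of the path at B3LYP-D3(BJ)/def2-SVP in the gas phase. The step shows a 6.0 kcal/mol reaction energy in electronic energy between the minima at the two ends of the path at ωB97M-V/def2-TZVP//B3LYP-D3(BJ)/def2-SVP in the gas phase.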